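`[Pd:1]([Cl:5])([C@@H:6](C(=O)OC)[CH2:4]c1ccc(OC)c(c1C)[C@@H]1OC(NC1=O)=O)<-[C:2]1N(C=CN1c1c(C)cc(C)cc1C)c1c(cc(cc1C)C)C`

Next to the metal, Pd1, sit two carbons joined in a chain: C6, which carries a methyl ester, and C4, which carries a benzene ring with methyl and methoxy groups and a further ring containing nitrogen and oxygen. Here is the step: `[Pd:1]([Cl:5])([C@@H:6](C(=O)OC)[CH2:4]c1ccc(OC)c(c1C)[C@@H]1OC(NC1=O)=O)<-[C:2]1N(C=CN1c1c(C)cc(C)cc1C)c1c(cc(cc1C)C)C>>[PdH:1]<-1(<-[C:2]2N(c3c(cc(C)cc3C)C)C=CN2c2c(cc(C)cc2C)C)([Cl:5])<-[CH:4](=[CH:6]1C(=O)OC)c1c(C)c([C@@H]2OC(=O)NC2=O)c(cc1)OC`.

The step is the loss of a beta hydrogen from a palladium alkyl to the metal. At the start Pd1 bears a dimesityl imidazolylidene carbene and chloride. A neural network potential named OrbMol v2 gave coordinates and energies. In the drawing Pd1-H4 forms while C4-H4 breaks; C4 joins Pd1 as part of the bound alkene. The benzene ring and the ring hanging from it stay as they are throughout, and your eye belongs on H4, the atom that travels.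

Does the drawing tell you everything about the start? Though it is not drawn, at the start H4 and C4 are already held by Pd1, an agostic contact. Which groups face each other across the metal? At the start C6 stands across Pd1 from C2, at the end the former H4 from Cl5, and no rearranged form was examined. And how does the alkene sit once it has formed? The bound alkene ends with its two groups on one side of the double bond.

Now read the shape at the three points. What happens to the bond that breaks? C4-H4 is 1.21 Å in the starting form and 1.66 Å at the top of the barrier. And the bond that forms? At the top of the barrier Pd1-H4 is 1.56 Å, in the final form 1.53 Å. How do the two chain carbons hold on to the metal? Pd1-C4 passes from 2.28 Å in the starting form to 2.23 Å at the top of the barrier. Pd1-C6 comes to 2.12 Å at the top of the barrier, against 2.02 Å in the starting form and 2.23 Å in the final form. How does the alkene take shape? C6-C4 measures 1.41 Å at the top of the barrier, against 1.49 Å in the starting form and 1.37 Å in the final form. What about the two ligands that stay? In the starting form Pd1-Cl5 is 2.32 Å, at the top of the barrier 2.37 Å, in the final form 2.41 Å. Pd1-C2 is 2.08 Å in the starting form, 2.04 Å at the top of the barrier and 1.99 Å in the final form.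

Turn now to the energies. OrbMol v2 approximates ωB97M-V/def2-TZVPD; a small network taught at that level on like steps corrected the electronic energies. Electronic energies include no zero-point energy, while a hydrogen moves in this step. Barriers count from the starting minimum, as gas-phase electronic energy. From there you face a climb of 2.5 kcal/mol to the saddle point. A single starting conformer stands behind the barrier. Counted from the start, the final form is 1.0 kcal/mol lower. In one direction, forward or back, the barrier is near the error of the method. The remaining steps of the cycle were not computed.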